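Two bonds have to break in `C[C:6]1=[CH:8][C@H:3](c2ccccc2)[S:9](=O)(=O)[CH2:5]1>>C[C:6](/[CH:8]=[CH:3]\c1ccccc1)=[CH2:5].O=[S:9]=O`: C3-S9 and C5-S9. Nothing new is joined here; every other change is a change of bond order among carbons that are already neighbours. What do you see on the left-hand side? You see a five-membered ring, with S9, C3, C8, C6 and C5 in that order around it. S9 carries two doubly bonded oxygens. C3 carries the phenyl group and one hydrogen, and it is a stereocentre as drawn. C8 carries one hydrogen, C6 carries the methyl group, and C5 is the ring's methylene carbon. The ring has one carbon-carbon double bond, and it lies between C6 and C8.

What leaves? S9 takes its two oxygens with it, so the small product is sulfur dioxide, `O=S=O`. What is left of the ring? The four ring carbons remain as an open chain, running from C3 through C8 and C6 to C5. Now follow the bond orders along that chain. C3-C8 rises to a double bond. C6-C5 rises to a double bond. C8-C6 drops to a single bond. The result is the diene `[CH2:5]=[C:6](C)/[CH:8]=[CH:3]\c1ccccc1`. Where do the groups end up? The phenyl group stays on C3, at one end of the diene, and the methyl group stays on C6, an inner carbon next to the methylene end C5. C3 is no longer a stereocentre, and the product is drawn with the phenyl group and C6 on the same side of the C3-C8 double bond. How many bonds change in all? Five: two break and three change order.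

So how high is the barrier to all of this? Energies are electronic, at B3LYP-D3(BJ)/def2-SVP; the barrier is counted from the minimum at the reactant end of the path; each number in a solvent rests on single points at the gas-phase geometries and is set against the gas phase; 0.5 kcal/mol or less counts as about the same. The calculation finds a barrier of 19.5 kcal/mol in the gas phase. For acetonitrile, the conductor-like model raises the barrier by 1.6 kcal/mol; SMD raises it by 1.7 kcal/mol. For toluene, the conductor-like model raises the barrier by 1.0 kcal/mol; SMD raises it by 0.8 kcal/mol. Of the two solvents in the conductor-like model, acetonitrile gives the higher barrier, by 0.6 kcal/mol. By charge is meant the IAO charge. The labelled atoms are the four chain carbons C3, C8, C6 and C5 and the sulfur S9: at them C3-S9 breaks, C5-S9 breaks, C3-C8 rises to a double bond, C6-C5 rises to a double bond, and C8-C6 drops to a single bond. At the transition state the labelled atoms bear 0.63 e less charge, signs aside, than at the reactant end of the path. In every 100 steps computed alike whose labelled atoms bear over 0.10 e less charge, signs aside, at the transition state, acetonitrile in the conductor-like model lowers the barrier in 31, raises it in 33 and leaves it about the same in 36: this step belongs to the 33 with the higher barrier; in SMD acetonitrile raises this step's barrier. With the geometries unchanged, a better level, ωB97M-V/def2-TZVP, gives this step a gas-phase barrier of 34.9 kcal/mol.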